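`Fc1ccccc1[C:1]([CH:8]=[CH2:3])=[N+:9]=[N-:7]`

C3-N7 is the one bond that has to be made in `Fc1ccccc1[C:1]([CH:8]=[CH2:3])=[N+:9]=[N-:7]>>Fc1ccccc1[C:1]1=[CH:8][CH2:3][N:7]=[N:9]1`, and every link already drawn between the reacting atoms stays. As drawn, from left to right, this step is a 1,5-electrocyclisation of a vinyldiazo compound to a 3H-pyrazole.

What is the starting molecule? It is a neutral molecule with an open chain of five atoms, C3, C8, C1, N9 and N7 in that sequence. C3 is a methylene end, doubly bonded to C8. C8 is singly bonded to C1. C1 carries the diazo group, with N9 next to C1 and N7 at the end of the chain, a formal plus charge on N9 and a formal minus charge on N7.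

What sits at the reacting atoms? C3 bears two hydrogens and C8 bears one. C1 bears the aryl ring and no hydrogen. N9 and N7 bear no substituent at all. The aryl ring is a benzene ring with one fluorine, on the ring carbon next to the one bound to C1, and that fluorine stands outside the chain of five.

Which atoms does the new bond join? C3 and N7 stand at the two ends of the chain, and C3-N7 closes a ring of five atoms.

What becomes of the bonds inside that ring? C3-C8 drops to a single bond. C8-C1 rises to a double bond, and C1-N9 drops to a single bond. N9-N7 is drawn as a double bond on both sides of the arrow. The product carries no formal charges, and C3 is now a ring methylene bound to N7.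

On geometries from B3LYP-D3(BJ)/def2-SVP throughout: electronic energies in the gas phase, with barriers from the reactant at its lowest located minimum.

22.6 kcal/mol at B3LYP-D3(BJ)/def2-SVP, 24.2 kcal/mol at ωB97M-V/def2-TZVP: this step's barrier moves by +1.6 kcal/mol between the two.

Its class, 54 steps computed alike, has a median of +0.5 kcal/mol for that change, with eight of ten from -0.5 kcal/mol to +1.0 kcal/mol: this step lies over the upper end of that span.

The class's median move, +0.5 kcal/mol, is small: what counts on a next step of this class computed alike is the allowance: the barrier at B3LYP-D3(BJ)/def2-SVP with the median added came within 1.0 kcal/mol of the barrier at ωB97M-V/def2-TZVP in eight of ten or more of these steps.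

For this step the sum is 23.1 kcal/mol and the barrier at ωB97M-V/def2-TZVP 24.2 kcal/mol: 1.1 kcal/mol apart, outside the allowance; taken as it is, the barrier at B3LYP-D3(BJ)/def2-SVP misses that at ωB97M-V/def2-TZVP by 1.6 kcal/mol; this step is one of the 54 steps counted.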